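In `CCO[C@H:7]([CH:6]=[CH2:1])[O:9][C:8](C)=[CH2:4]` the carbon C7 carries four different neighbours: a hydrogen, an ethoxy group, the vinyl group made of C6 and C1, and the oxygen O9. On the other side of O9 stands C8, which bears a methyl group and the methylene end C4. The six atoms C4, C8, O9, C7, C6 and C1 thus lie in one chain whose two ends are both methylene carbons. To reach `CCO/[CH:7]=[CH:6]\[CH2:1][CH2:4][C:8](C)=[O:9]`, C4-C1 forms and O9-C7 breaks. C8-O9 rises to a double bond, as does C7-C6, whereas C4-C8 drops to a single bond and C6-C1 drops to a single bond. At the saddle point the reacting atoms form a ring of six atoms in a boat shape.

The forecaster reasoned that the ethoxy oxygen on C7 would support the positive character arising there as O9 departs. It expected this to bring the barrier below that of an unsubstituted chair path, and it expected the boat shape to add a penalty that would cancel this benefit. For the reaction energy the forecaster argued that the new carbonyl group should make the step clearly exothermic. It thought that giving up the acetal and accepting a cis enol ether would take away some of that release.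

A convention is needed for the energies: unless something else is named, an energy here is an electronic energy at ωB97M-V/def2-TZVP on geometries from B3LYP-D3(BJ)/def2-SVP in the gas phase, and a barrier is counted from the reactant at its lowest located minimum. For this step the calculation gives a barrier in electronic energy above the reactant at its lowest located minimum at ωB97M-V/def2-TZVP//B3LYP-D3(BJ)/def2-SVP in the gas phase that comes to 30.1 kcal/mol. On the height of the saddle point, the blind forecast of 29.0 kcal/mol for the barrier in electronic energy above the reactant at its lowest located minimum at ωB97M-V/def2-TZVP//B3LYP-D3(BJ)/def2-SVP in the gas phase was 1.1 kcal/mol too low, which counts as a hit. Counting from the other available starting point yields a barrier in electronic energy above the minimum at the reactant end of the path at ωB97M-V/def2-TZVP//B3LYP-D3(BJ)/def2-SVP in the gas phase that comes to 30.1 kcal/mol. The two sides of the equation are separated by a -18.6 kcal/mol reaction energy in electronic energy between the separate, relaxed molecules of the two sides at ωB97M-V/def2-TZVP//B3LYP-D3(BJ)/def2-SVP in the gas phase. The blind forecast of -19.0 kcal/mol for the reaction energy in electronic energy between the separate, relaxed molecules of the two sides at ωB97M-V/def2-TZVP//B3LYP-D3(BJ)/def2-SVP in the gas phase was 0.4 kcal/mol too low, which counts as a hit.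

The same geometries can be re-evaluated with other methods: with the saddle point and the minima on both sides kept as optimised at B3LYP-D3(BJ)/def2-SVP, the barrier in electronic energy above the reactant at its lowest located minimum in the gas phase comes to 23.7 kcal/mol at B3LYP-D3(BJ)/def2-SVP, 23.2 kcal/mol at B3LYP-D3(BJ)/6-31G(d), 28.5 kcal/mol at ωB97X-D/6-311+G(d,p), 31.0 kcal/mol at ωB97X-D/def2-SVP and 30.1 kcal/mol at ωB97M-V/def2-TZVP. Referred to the geometry's own method, set against B3LYP-D3(BJ)/def2-SVP, B3LYP-D3(BJ)/6-31G(d)//B3LYP-D3(BJ)/def2-SVP moves the barrier, counted from the reactant at its lowest located minimum, by 0.5 kcal/mol, which counts as about the same, both in electronic energy in the gas phase. With a different functional, set against B3LYP-D3(BJ)/def2-SVP, ωB97X-D/6-311+G(d,p)//B3LYP-D3(BJ)/def2-SVP raises the barrier, counted from the reactant at its lowest located minimum, by 4.8 kcal/mol, both in electronic energy in the gas phase. Finally, set against B3LYP-D3(BJ)/def2-SVP, ωB97X-D/def2-SVP//B3LYP-D3(BJ)/def2-SVP raises the barrier, counted from the reactant at its lowest located minimum, by 7.4 kcal/mol, both in electronic energy in the gas phase.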